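Which bonds does the step `[CH:1]#[N+:9][O-:2].C[C:6](c1ncco1)=[S:4]>>C[C@@:6]1(c2ncco2)[O:2][N:9]=[CH:1][S:4]1` make and break, and what does it come to in energy? As drawn, from left to right, this step is a 1,3-dipolar cycloaddition of a nitrile oxide to a thiocarbonyl group. Two bonds have to be made, C1-S4 and O2-C6, and no pair of atoms bound on the left is parted on the right. The left side holds two molecules. The first, `[CH:1]#[N+:9][O-:2]`, is the nitrile oxide: a hydrogen is the one substituent at C1, which has a triple bond to N9; N9 bears a formal positive charge, and O2, bound to N9, bears a formal negative charge. The second, `C[C:6](=[S:4])c1ncco1`, is a thiocarbonyl compound with S4 doubly bound to C6. At C6 sit a methyl group and an oxazole ring, attached through the ring carbon between its nitrogen and its oxygen. The right side holds one molecule, `C[C@@:6]1(c2ncco2)[O:2][N:9]=[CH:1][S:4]1`, with a new five-membered ring that runs from C6 through O2, N9, C1 and S4 back to C6. S4-C6 drops to a single bond. C1-N9, triple on the left, is a double bond on the right. The formal charges on N9 and O2 are gone. C6 has three neighbours on the left and four on the right, where it is a stereocentre, drawn in one configuration. A reaction energy here is the product side's energy less the reactant side's, taken between the separate, relaxed molecules of the two sides; the class is one in which two molecules become one; the geometries, the harmonic frequencies and the energies all come from one level, B3LYP-D3(BJ)/def2-SVP in the gas phase; 298.15 K, every species an ideal gas at 1 atm. This step has an electronic reaction energy of -35.1 kcal/mol; in free energy it stands at -19.6 kcal/mol: a correction of +15.5 kcal/mol. Two molecules end as one, so free motion has turned into vibration: the entropy term alone comes to +13.2 kcal/mol; zero-point energy and thermal enthalpy make up the other +2.3 kcal/mol of the correction. Class aside, over 22,021 computed steps in which two molecules become one, none larger than 28 non-hydrogen atoms, the median correction is +18.1 kcal/mol, four in five from +16.1 kcal/mol to +19.7 kcal/mol; where no class is known, add 18.1 kcal/mol to the electronic reaction energy and keep a margin of 2.0 kcal/mol. That margin comes from the classes counted, most of them cycloadditions, and does not hold for every class: many steps that join two molecules add only about 15 kcal/mol. Within the class, over 71 counted steps, the correction has its median at +16.5 kcal/mol; +15.3 kcal/mol to +18.0 kcal/mol holds four of five; this step's own correction lies inside that range. The reaction energy in free energy of a further step of this class is estimated by its electronic reaction energy plus 16.5 kcal/mol, the margin being 1.5 kcal/mol, as far as that range reaches from the median; such a margin covers the correction alone and says nothing of how accurate either reaction energy is. This step by the coarser rule: -17.0 kcal/mol, against -19.6 kcal/mol from the calculation, a gap of 2.6 kcal/mol, outside that rule's margin of 2.0 kcal/mol. With the class known, -35.1 kcal/mol plus 16.5 kcal/mol comes to -18.6 kcal/mol, which leaves 1.0 kcal/mol to the computed -19.6 kcal/mol, inside the class's margin of 1.5 kcal/mol; on this step the class's rule is the closer of the two. With the geometries unchanged, a better level, ωB97M-V/def2-TZVP, gives this step an electronic reaction energy of -43.5 kcal/mol.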